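A: Begin with what the forecaster could see: the structures, the bonds that change, the level and the medium. It could see no number from the calculation. The reaction as drawn is `O=[N+]([O-])c1ccc(-c2cc[c:1]([N+:2]#[C-:6])cc2)cc1>>O=[N+]([O-])c1ccc(-c2cc[c:1]([C:6]#[N:2])cc2)cc1`.

B: What class of step is that?

A: The step drawn here, read from left to right, is a rearrangement of an isocyanide to a nitrile.

B: Read the structures for me, atom by atom, before we talk about energy.

A: Two benzene rings are joined by a single bond. One ring carries the nitro group, para to that link. The other ring holds C1, also para to the link. On the left, C1 is bonded to N2, and N2 is triple-bonded to the terminal atom C6. N2 carries a formal positive charge and C6 a formal negative one. On the right, C1 is bonded to C6, C6 is triple-bonded to N2, and N2 is the terminal atom, with neither atom charged. So C1-C6 forms and C1-N2 breaks, while the nitro group is the same on both sides.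

B: What route did the forecaster picture, and what did that mean for the barrier?

A: The forecaster pictured the aryl group sliding across the triple bond. It reasoned that C1 would be partly bonded to both N2 and C6 at the saddle point. The forecaster thought this bridged arrangement would be costly. The link between the rings should pass only a weak pull on to C1. The forecaster judged that the remote nitro group would make the aryl group a slightly poorer migrator and would raise the barrier marginally at most.

B: And the geometry at the saddle point?

A: Both partial bonds should be stretched well beyond their normal lengths. C1-C6 should be somewhat the longer of the two.

B: Did it place the saddle point towards one end of the path?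

A: The forecaster reasoned that a nitrile would be far more stable than an isocyanide. It concluded that so strongly exergonic a step should have an early transition state.

B: Now the calculation. Begin with the bond that breaks.

A: The optimised reactant has a C1-N2 distance of 1.38 Å at the reactant end of the path, and the saddle point has a C1-N2 distance of 1.78 Å at the transition state. The forecast of 1.80 Å for C1-N2 came out 0.02 Å too long, which counts as a hit.

B: Next, the new bond.

A: The optimised product has a C1-C6 distance of 1.43 Å at the product end of the path, and the saddle point has a C1-C6 distance of 1.64 Å at the transition state. The forecast of 1.92 Å for C1-C6 came out 0.28 Å too long.

B: What about the electrons on the reacting atoms?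

A: Bond orders are Wiberg bond orders in the IAO basis and charges are IAO charges, at B3LYP-D3(BJ)/def2-SVP. The calculation assigns -0.10 e on N2 at the reactant end of the path and -0.17 e on N2 at the transition state. For the terminal carbon, it has -0.07 e on C6 at the reactant end of the path and -0.06 e on C6 at the transition state. The ring carbon has 0.09 e on C1 at the reactant end of the path and 0.10 e on C1 at the transition state.

B: And the bonds themselves at the saddle point?

A: The structure has C1-C6 with a bond order of 0.69 and C1-N2 with a bond order of 0.45. C1-C6 stands at 62% of its change in bond order, and C1-N2 stands at 59% of its change in bond order. The two forming and breaking bonds have made 60% of their change in bond order on average, with a synchronicity of 0.97 at the transition state.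

B: Where does that put the saddle point on the path?

A: The blind forecast that the transition state would be early does not hold: the transition state is late.

B: Then the energies. What does the whole step release?

A: What follows is free energy (harmonic, 1 atm) at ωB97M-V/def2-TZVP on geometries from B3LYP-D3(BJ)/def2-SVP in the gas phase wherever nothing else is named, with each barrier counted from the minimum at the reactant end of the path. The two ends of the path are separated by a -19.2 kcal/mol reaction energy in free energy (harmonic, 1 atm) between the minima at the two ends of the path at ωB97M-V/def2-TZVP//B3LYP-D3(BJ)/def2-SVP in the gas phase.

B: Does a continuum medium move the barrier?

A: Going from the gas phase to the SMD (solvation model based on density) continuum model of acetonitrile at B3LYP-D3(BJ)/def2-SVP, in electronic energy, moves the barrier, counted from the reactant at its lowest located minimum, by 0.5 kcal/mol, which counts as about the same. For the other medium, going from the gas phase to the SMD (solvation model based on density) continuum model of toluene at B3LYP-D3(BJ)/def2-SVP, in electronic energy, moves the barrier, counted from the reactant at its lowest located minimum, by 0.3 kcal/mol, which counts as about the same.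

B: How high is the barrier itself, across the functionals and basis sets?

A: Keeping the structures of the saddle point and of the minima on both sides as B3LYP-D3(BJ)/def2-SVP gave them, the barrier in free energy (harmonic, 1 atm) above the minimum at the reactant end of the path in the gas phase is 40.3 kcal/mol at B3LYP-D3(BJ)/def2-SVP, 37.5 kcal/mol at B3LYP-D3(BJ)/def2-TZVP, 36.5 kcal/mol at ωB97X-D/6-311+G(d,p), 37.1 kcal/mol at ωB97X-D/def2-TZVP and 35.3 kcal/mol at ωB97M-V/def2-TZVP. The blind forecast of 38.0 kcal/mol for the barrier in free energy (harmonic, 1 atm) above the minimum at the reactant end of the path at ωB97M-V/def2-TZVP//B3LYP-D3(BJ)/def2-SVP in the gas phase came out 2.7 kcal/mol too high.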